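`c1(c(F)c(Nc2c3c(ncn2)cc(c(OC(=O)N2C[C@H:7]4[N:3]([C:1]([C:6](=[CH2:5])F)=[O:4])[CH2:2][C@@H]2C4)c3)OC)ccc1Cl)Cl`

Start at the methoxy end of this thing and walk across. The methoxy sits on the benzene ring of a quinazoline, whose other ring carries an aniline arm with chlorines and a fluorine. Beside the methoxy, an oxygen leads into a carbamate, and the carbamate nitrogen belongs to a bridged bicycle that holds a second nitrogen, N3. N3 is bonded to the ring methylene C2, the bridgehead C7 and the carbonyl carbon C1. C1 bears O4 and C6, and C6 holds a fluorine and the end methylene C5. The moving part is C1-N3. No bond forms or breaks: this is a turn about the carbon-nitrogen bond in a tertiary amide. First, where the figures come from. The neural network potential OrbMol v2 provided the geometries and energies.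

The forecaster began from an open tertiary amide in the gas phase, where twisting cost the nitrogen lone pair its donation into the carbonyl and nothing around the molecule stabilised the polar ground state. The bridged bicycle pinched the angle at N3 between C2 and C7, and the forecaster mistakenly took N3, an essentially planar and conjugated amide nitrogen, to be already a little pyramidal and poorly conjugated, which on that view pulled the barrier down. The fluorine on C6 pushed the other way by making C1 hungrier for the lone pair, though the forecaster granted the fluorovinyl group its own competing conjugation. At the start O4 faced C2, which left the fluorovinyl group against the bridgehead C7, and that congestion seemed to destabilise the starting form and trim the barrier further. The forecaster settled on a barrier somewhat under the open-amide figure. At the saddle point the lone pair was pictured perpendicular to the carbonyl system with N3 fully pyramidal, and C1-N3 was taken to lose its partial double bond and stretch to a plain single bond between an amine nitrogen and a carbonyl carbon.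

Now the calculation. The potential was fitted to ωB97M-V with def2-TZVPD. The side of O4 is held by C2 in the starting form and by C7 in the final form. The measure is gas-phase electronic energy, from the first minimum, unless noted. The climb costs a 14.0 kcal/mol barrier in electronic energy. The barrier is that of a single initial conformer. For the barrier in electronic energy the guess was 14.5 kcal/mol, 0.5 kcal/mol too high. The thermal version reads 13.6 kcal/mol as the free energy of activation at 298 K (Grimme's treatment of low modes). The end lies at 0.7 kcal/mol in electronic energy against the start, which counts as level. In free energy at 298 K, the end minus the start is 1.2 kcal/mol.

On to the geometry. The torsion O4-C1-N3-C2 is about 0° in the starting form, 62° at the top of the barrier and about -165° in the final form. In the starting form the torsion angle O4-C1-N3-C7 is about -175°, at the top of the barrier -57°, in the final form about -10°. At the top of the barrier both groups on N3 lean toward O4, one on each face of the carbonyl plane. The angle sum at N3 moves from 360° through about 330° at the top of the barrier to 356°. In the starting form C1-N3 is 1.35 Å, at the top of the barrier 1.43 Å, in the final form 1.35 Å. The guess for the axis at the transition state, 1.44 Å, proved 0.01 Å too long. In the starting form C1-O4 is 1.22 Å, at the top of the barrier 1.20 Å, in the final form 1.22 Å. C6-C1 turns as well on the way. In the starting form the departure from flat about C6-C1 is about 55°, at the top of the barrier about 5°, in the final form about 70°. Only one of the two paths over the top was calculated.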